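A methyl group on one ring carbon, a hydrogen on the other ring carbon, and an acetylamino group on one end of a carbon-carbon double bond: these are what sit at the reacting atoms in `C[c:10]1[n:3][n:9][cH:2][n:11][n:4]1.CC(=O)N[CH:8]=[CH2:5]>>CC(=O)N[C@@H:8]1[C@:10]2(C)[N:3]=[N:9][C@@H:2]([N:11]=[N:4]2)[CH2:5]1`. The step drawn here, read from left to right, is a Diels-Alder reaction of an azine with an alkene.

What is the azine? `C[c:10]1[n:3][n:9][cH:2][n:11][n:4]1` is a tetrazine, a six-membered ring of four nitrogens and two carbons. The ring runs C10, N3, N9, C2, N11, N4 and back to C10. Two nitrogens separate C10 from C2 on each side of the ring. C10 carries the methyl group, and C2 carries a hydrogen.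

What is the alkene? `[CH2:5]=[CH:8]NC(C)=O` has its double bond between C8 and C5. C8 carries one hydrogen and the nitrogen of the acetylamino group, and that nitrogen carries a hydrogen and an acetyl group. C5 is a methylene end with two hydrogens.

Which atoms of the two molecules join? C10 meets C8, and C2 meets C5. The C10-C8 bond forms and the C2-C5 bond forms in the same step, which makes two new carbon-carbon single bonds.

What becomes of the bonds already present? C8-C5 drops to a single bond. C10-N3, C10-N4, N11-C2 and N9-C2 each drop to a single bond. N3-N9 and N4-N11 each rise to a double bond.

What is new in the product? `CC(=O)N[C@H:8]1[CH2:5][C@H:2]2[N:9]=[N:3][C@:10]1(C)[N:4]=[N:11]2` is a bicyclic cage with C10 and C2 as its bridgeheads, joined by three bridges of two atoms each: N3 with N9, N4 with N11, and C5 with C8. C10 still bears the methyl group and C2 its hydrogen, C8 bears the acetylamino group and one hydrogen, and C5 bears two hydrogens.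

Both barriers count from the separated molecules, at B3LYP-D3(BJ)/def2-SVP in the gas phase, with geometries and harmonic frequencies of that level; in this class two molecules meet at the saddle point. The energy that vibrations keep at absolute zero, the zero-point energy, differs between starting point and saddle point: that difference is added. This reaction's barrier: 8.9 kcal/mol in electronic energy, 10.7 kcal/mol with zero-point energy; the correction is +1.8 kcal/mol. Over 223 counted reactions of the class: a median of +1.8 kcal/mol, +1.5 kcal/mol to +2.1 kcal/mol for four in five. Adding 1.8 kcal/mol to the electronic barrier of each of these reactions gave the one with zero-point energy to within 0.3 kcal/mol in at least four cases in five: the margin to keep. Here: 10.7 kcal/mol by the sum, 10.7 kcal/mol by the calculation: 0.0 kcal/mol apart, inside the margin.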